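An acetyl group sits on one end of the ylide and a pyridine ring on one end of the alkyne, as the reaction is drawn: `C/[N+:10]([CH2-:8])=[CH:2]/[C:1](C)=[O:6].c1cncc([C:9]#[CH:7])c1>>C[N:10]1[CH2:8][C:9](c2cccnc2)=[CH:7][C@H:2]1[C:1](C)=[O:6]`. The step drawn here, read from left to right, is a 1,3-dipolar cycloaddition of an azomethine ylide to an alkyne. The left-hand molecule is the ylide, a chain of C8, N10 and C2 with a formal plus charge on N10 and a formal minus charge on C8. C8 is a bare methylene end. C2 carries the acetyl group, with C1 as its carbonyl carbon and O6 as its oxygen. N10 also carries a methyl group. The right-hand molecule is a terminal alkyne with its triple bond between C7 and C9. C7 carries a hydrogen. C9 carries the pyridine ring, attached at a ring carbon one atom removed from the ring nitrogen. Two bonds form, C2-C7 and C8-C9, each joining a carbon of the ylide to a carbon of the alkyne. No bond is gone on the product side. C7-C9 drops from a triple to a double bond, and the carbon-nitrogen double bond of the ylide is a single bond in the product. The formal charges on N10 and C8 are absent from the product. C2 is a stereocentre there, drawn as one enantiomer. The product is one neutral molecule, and its new ring has five members, one of them a nitrogen atom. In this class two molecules become one; geometries, harmonic frequencies and energies are all computed at B3LYP-D3(BJ)/def2-SVP in the gas phase; a reaction energy here is the product side's energy less the reactant side's, taken between the separate, relaxed molecules of the two sides. This step's reaction energy: -68.8 kcal/mol in electronic energy, -64.9 kcal/mol with zero-point energy; the correction is +3.9 kcal/mol. The correction is a change in zero-point energy, the energy that every vibration keeps even at absolute zero: one molecule made from two has more vibrations than the two had together. Over all 22,029 computed steps in which two molecules become one, whatever their class, none larger than 28 non-hydrogen atoms, +4.5 kcal/mol is the median correction, and from +3.4 kcal/mol to +5.6 kcal/mol lie four in five; a step of an unknown class can go by this: add 4.5 kcal/mol to its electronic reaction energy, give or take 1.1 kcal/mol. That count is mostly of cycloadditions, though, and a whole class of any kind can lie outside its margin. Set apart as this class, 482 counted steps show a median correction of +4.8 kcal/mol, with +4.2 kcal/mol to +5.8 kcal/mol for four in five; this step's own correction lies under that range. For a further step of the class: add 4.8 kcal/mol to its electronic reaction energy to obtain the one with zero-point energy; margin 1.0 kcal/mol (how far that range reaches from its median); it is the correction's spread that the margin measures: how accurate the reaction energy is at this level is another matter. For this step the count of molecules alone leads to -64.3 kcal/mol, the calculation to -64.9 kcal/mol: a gap of 0.6 kcal/mol, inside the count's margin of 1.1 kcal/mol. Worked with the class's median, -68.8 kcal/mol plus 4.8 kcal/mol comes to -64.0 kcal/mol, 0.9 kcal/mol from the computed -64.9 kcal/mol, inside the class's margin of 1.0 kcal/mol; the nearer estimate is the coarser one; a step beyond the end of the class's range that lies nearer the median can still lie inside the class's margin, which is that range's longer side.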